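Which bonds are made and broken in the step `C[C@H](C[Si](C)(C)C)[c:1]1[n:7][s:9][c:3](=O)[o:2]1>>C[C@H](C[Si](C)(C)C)[C:1]#[N+:7][S-:9].O=[C:3]=[O:2]`, and what stands at the reacting atoms? The step drawn here, read from left to right, is a loss of carbon dioxide from a 1,3,4-oxathiazol-2-one to a nitrile sulfide.

C1-O2 and S9-C3 break, and the products hold no new pair of bonded atoms. The reactant is a five-membered ring of C1, N7, S9, C3 and O2, with a carbonyl oxygen on C3. C1 carries the ring's one carbon substituent, a stereogenic carbon that bears a hydrogen, a methyl group and a trimethylsilylmethyl group; the silicon is attached through the methylene carbon of that last group. Breaking the two ring bonds opens the ring and divides it into two molecules. One is carbon dioxide, in which C3 is bonded to the carbonyl oxygen and to O2, and C3-O2 rises to a double bond. The other is the nitrile sulfide, an open chain of C1, N7 and S9 on the same stereogenic carbon. C1-N7 is drawn there as a triple bond, and C1 has the stereogenic carbon and N7 as its two neighbours. N7 carries a formal positive charge. S9, bonded to N7 alone, carries a formal negative charge.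

A reaction energy is the difference between the separate, relaxed molecules of the two sides; all energies are electronic energies in the gas phase; both levels are run on one set of geometries, from B3LYP-D3(BJ)/def2-SVP. This step's reaction energy reads 17.7 kcal/mol at M06-2X/def2-TZVP and 22.0 kcal/mol at ωB97M-V/def2-TZVP; the shift is +4.3 kcal/mol. In this class, with 261 steps counted, the same change of level shifts the reaction energy by +4.7 kcal/mol in the median, by +4.4 kcal/mol to +5.0 kcal/mol in eight of ten; this step, one of those counted, lies under that span. For a further step in this class, the reaction energy at ωB97M-V/def2-TZVP is estimated as the one at M06-2X/def2-TZVP plus 4.7 kcal/mol; 0.3 kcal/mol is the margin, as far as that span reaches from the median; that margin is on the change of level alone. Applied to this step, the rule turns 17.7 kcal/mol into 22.4 kcal/mol (plus 4.7 kcal/mol), against 22.0 kcal/mol at ωB97M-V/def2-TZVP; the difference, 0.4 kcal/mol, is outside the margin.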